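Three bonds have to be made or broken in `COC[CH2:2][CH2:6][N+:4](C)(C)[CH2-:8]>>C[N:4](C)[CH3:8].COC[CH:2]=[CH2:6]`: H2-C8, H2-C2 and C6-N4. As drawn, from left to right, this step is an alpha',beta elimination of a free ammonium ylide over five centres, the ylide carbon taking the beta hydrogen, giving an alkene and a tertiary amine. The reactant `[CH2-:8][N+:4](C)(C)[CH2:6][CH2:2]COC` is a neutral molecule with a formal positive charge on N4 and a formal negative charge on C8, the methylene carbon bonded directly to N4. Besides C8, N4 bears two methyl groups and C6, a methylene carbon of an unbranched three-carbon chain. C6 is bonded to C2, a methylene carbon that carries H2. C2 also bears a methylene group that carries the methoxy group. H2-C8 forms, H2-C2 breaks and C6-N4 breaks. C2-C6 rises to a double bond in `[CH2:6]=[CH:2]COC`, where C2 bears the methoxymethyl group and C6 is a terminal methylene carbon. N4 carries no formal charge in `C[N:4](C)[CH3:8]` and bears three methyl groups, with C8 now one of them. The class here is one where one molecule passes through the saddle point; the barriers stand above the reactant at its lowest located minimum, and B3LYP-D3(BJ)/def2-SVP supplied energies, geometries and harmonic frequencies, for an ideal gas at 298.15 K and 1 atm. The Gibbs free energy of activation is the electronic barrier plus the changes in zero-point energy and thermal enthalpy, plus the entropy term, which is minus the temperature times the change in entropy. A barrier of 4.1 kcal/mol in free energy stands beside this step's electronic barrier of 5.5 kcal/mol: the correction is -1.4 kcal/mol. The median of the corrections over 35 counted steps of this class is -2.9 kcal/mol; between -4.2 kcal/mol and -1.5 kcal/mol lie four of five; the step told here lies over that range. The electronic barrier of a further step, lowered by 2.9 kcal/mol, estimates the barrier in free energy; the margin, 1.4 kcal/mol, was enough for at least four in five counted steps. On this step the rule predicts 2.6 kcal/mol, the calculation finds 4.1 kcal/mol, 1.5 kcal/mol away, outside the margin.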